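`[N-:9]=[N+:3]=[O:2].C1CC1[CH:5]=[CH2:6]>>C1CC1[C@@H:5]1[N:9]=[N:3][O:2][CH2:6]1`

`[N-:9]=[N+:3]=[O:2].C=CC[CH:5]=[CH2:6]>>C=CC[C@@H:5]1[N:9]=[N:3][O:2][CH2:6]1`

Read from left to right, both reactions drawn here are of one class: each is a 1,3-dipolar cycloaddition of nitrous oxide to an alkene.

The single change between the two structures is the group on C5, an atom that takes on a new bond: the cyclopropyl member carries a cyclopropyl group there, a three-membered carbon ring, and the allyl member carries an allyl group, a three-carbon chain ending in its own double bond. In both members, nitrous oxide is the chain N9-N3-O2, with the positive charge on N3 and the negative charge on N9. The alkene's reacting double bond joins C5 to C6, a methylene end. Two bonds form, O2-C6 and N9-C5, and no bond breaks. C6-C5 drops to a single bond, as does O2-N3. The cyclopropyl ring and the allyl double bond stand unchanged in the products. Each product is a ring of five atoms, C5, N9, N3, O2 and C6, with a double bond between N9 and N3.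

For either member a barrier is the height above the separated molecules; the energies in both media rest on the geometries optimised in the gas phase; gaps of 1.0 kcal/mol or less are left uncalled; every barrier below is an electronic energy at B3LYP-D3(BJ)/def2-SVP.

The cyclopropyl member's barrier stands at 24.8 kcal/mol and the allyl member's at 23.6 kcal/mol in the gas phase; the allyl member's is the lower by 1.2 kcal/mol.

For the cyclopropyl member the barrier in a conductor-like polarizable continuum model of acetonitrile is 24.9 kcal/mol, for the allyl member it is 23.6 kcal/mol: the two lie 1.3 kcal/mol apart, and the allyl member has the lower barrier.

The change from the gas phase to the conductor-like model of acetonitrile moves the cyclopropyl member's barrier by +0.1 kcal/mol and the allyl member's by 0.0 kcal/mol; the gap, the allyl member's barrier less the cyclopropyl member's, goes from -1.2 kcal/mol to -1.3 kcal/mol: a move of 0.1 kcal/mol.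

Taking the counted pairs of the class together, 214 pairs of 201 reactions, a single barrier moves by a median of 0.4 kcal/mol, the gap of a pair by a median of 0.5 kcal/mol, signs left aside; eight of ten gaps stay within 1.0 kcal/mol; 120 of the pairs have a gap that is called in the gas phase: in the conductor-like model of acetonitrile the order is kept in 108 of these, turned round in none and too close to call in 12; this pair is among those counted.

For a further pair of this class, the gap in the conductor-like model of acetonitrile is estimated as the gap in the gas phase, plus or minus 1.0 kcal/mol in eight cases of ten; a single barrier moves no further here than a gap: 0.4 kcal/mol in the median against 0.5 kcal/mol; how true the continuum model is lies outside these numbers.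

This pair's own move of the gap, 0.1 kcal/mol, lies within the 1.0 kcal/mol that covers eight cases of ten; and the order stands: the lower barrier is the allyl member's in the gas phase and in the conductor-like model of acetonitrile.

How often such an estimate holds was counted on some computed cases of the class; for further cases it may hold less often.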